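How far apart do the two computed barriers of this step lie, and what do I allow for on a next step like it?

Let us read the groups at the reacting atoms off the drawing: `O=c1o[cH:5][cH:8][c:1](C(F)(F)F)[cH:3]1.CS[C:9]#[CH:2]>>CS[C:9]1=[CH:2][C@H:5]2OC(=O)[C@@H:3]1[C:1](C(F)(F)F)=[CH:8]2`. As drawn, from left to right, this step is a Diels-Alder reaction of a 2-pyrone with an alkyne.

The pyrone is a six-membered ring of five carbons and one oxygen, with a carbonyl group on the carbon next to that oxygen. C5 stands on the other side of the ring oxygen and bears one hydrogen. C3 stands next to the carbonyl carbon and also bears one hydrogen. C1 lies between C3 and C8 and bears the trifluoromethyl group, while C8 bears a hydrogen and links C1 to C5. Drawn with alternating bonds, the ring has double bonds at C3-C1 and C8-C5, and a single bond at C1-C8. The alkyne has a terminal carbon, C2, with one hydrogen, and an inner carbon, C9, which bears the methylthio group through its sulfur.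

Two bonds form: C3-C9 forms between the carbon next to the carbonyl group and the alkyne carbon that bears sulfur, and C5-C2 forms between the carbon next to the ring oxygen and the alkyne carbon that bears hydrogen. C3-C1 drops to a single bond, C8-C5 drops to a single bond, and C1-C8 rises to a double bond. C9-C2 drops from a triple to a double bond.

The product is bicyclic, with C3 and C5 as bridgeheads joined by three bridges: C9 and C2 with their double bond, C1 and C8 with theirs, and the ring oxygen with the carbonyl carbon. C3 now bears its hydrogen, the carbonyl carbon, C1 and C9, and C5 bears its hydrogen, the ring oxygen, C8 and C2.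

The geometries come from B3LYP-D3(BJ)/def2-SVP; the barriers, electronic energies in the gas phase, count from the separated molecules. At B3LYP/def2-SVP this step's barrier is 24.5 kcal/mol, at B3LYP-D3(BJ)/def2-SVP 15.4 kcal/mol: a move by -9.1 kcal/mol. Its class, 163 steps computed alike, has a median of -9.9 kcal/mol for that change, with eight of ten from -11.0 kcal/mol to -8.7 kcal/mol: this step lies inside that span. The barrier at B3LYP/def2-SVP with the class's median added came within 1.2 kcal/mol of the barrier at B3LYP-D3(BJ)/def2-SVP in eight of ten or more of these steps: allow for as much on a next step of the class. For this step the sum is 14.6 kcal/mol and the barrier at B3LYP-D3(BJ)/def2-SVP 15.4 kcal/mol: 0.8 kcal/mol apart, within the allowance; taken as it is, the barrier at B3LYP/def2-SVP misses that at B3LYP-D3(BJ)/def2-SVP by 9.1 kcal/mol; this step is itself among the 163 steps counted.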